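How large is the barrier of this step in two kinds of calculation, where does the difference between them stand among the steps of its class, and what is to be allowed for on a next step?

The reaction as drawn is `CC(C)(C)O/[C:8]([CH:9]=[CH2:5])=[CH:4]/[CH:1]=[C:6]=O>>CC(C)(C)O[C:8]1=[CH:9][CH2:5][C:6](=O)[CH:1]=[CH:4]1`.

As drawn, from left to right, this step is a six-electron ring closure of a dienylketene to a cyclohexa-2,4-dienone.

C6 is the central carbon of the ketene, double-bonded to the oxygen and to C1, and it bears no other group. C5 is the methylene end of a vinyl group, double-bonded to C9. C9 stands on C8, which bears the tert-butoxy group through its oxygen and has a double bond to C4. C1 and C4 each bear one hydrogen and link C6 to C8 along the chain. The new bond C6-C5 forms between the ketene carbon and the methylene end. C6-C1 drops to a single bond, C4-C8 drops to a single bond and C9-C5 drops to a single bond. C1-C4 rises to a double bond and C8-C9 rises to a double bond. The product `CC(C)(C)O[C:8]1=[CH:9][CH2:5][C:6](=O)[CH:1]=[CH:4]1` has a new six-membered ring of C8, C9, C5, C6, C1 and C4, in which C5 is a ring methylene carbon and C6 a ketone carbon.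

The geometries come from B3LYP-D3(BJ)/def2-SVP; the barriers, electronic energies in the gas phase, count from the reactant at its lowest located minimum. 12.1 kcal/mol at B3LYP/def2-SVP, 10.8 kcal/mol at B3LYP-D3(BJ)/def2-SVP: this step's barrier moves by -1.3 kcal/mol between the two. In its class, 115 steps computed alike, the same change comes to -2.0 kcal/mol in the median and to between -3.6 kcal/mol and -1.0 kcal/mol in eight of ten: this step lies inside that span. The barrier at B3LYP-D3(BJ)/def2-SVP of a next step computed alike is estimated by its barrier at B3LYP/def2-SVP with the class's median added, give or take 1.6 kcal/mol: the sum lay that near in eight of ten or more of the steps counted. Two distances for this step: 1.3 kcal/mol between its barriers at B3LYP/def2-SVP and at B3LYP-D3(BJ)/def2-SVP as they stand, 0.7 kcal/mol once the median is added (10.1 kcal/mol): the latter is within the allowance. The 115 steps counted include this step.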